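On seeing `[CH-:5]=[NH2+:1].CC(O)C(N)[CH3:9]>>CC(O)C(N)[CH2:9][CH2:5][NH2:1]` the forecaster thought of a carbene pushing into a carbon-hydrogen bond. Partner A is `[CH-:5]=[NH2+:1]`, which bears N1 and C5, and partner B is `[CH3:9]C(N)C(C)O`, which bears H9 and C9.

Read as drawn, partner A is a tiny piece: C5 carries one hydrogen and a formal negative charge, and N1 carries two hydrogens and a formal positive charge. Partner B is an amino alcohol with a methyl group at each end of its chain. The hydroxyl group sits on one inner carbon and the amine on the other. C9 is the methyl carbon beside the amine-bearing carbon, and H9 is one of its hydrogens. The two bonds that form are C5-H9 and C9-C5, and the bond that breaks is C9-H9. C5-N1 drops to a single bond. In the product C5 is a methylene group joined to C9 and carrying N1, so the chain has gained one carbon and the molecule now holds two amine groups.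

The forecaster reasoned that the lone pair on N1 would fill the empty orbital on C5. That donation should leave a strongly stabilized carbene. The forecaster argued that this carbene would have to pay to uncouple the lone pair before it could accept H9 in a hydride-like way. The forecaster judged C9-H9 an essentially unactivated primary position. The neighbouring amine was thought to offer a little help to C9, and the hydroxyl group would add almost nothing. The forecaster concluded that the barrier would be the kind typical of strongly stabilized carbenes inserting at ordinary alkyl positions. The forecaster pictured H9 roughly midway between the two carbons, and it guessed one length for C5-H9 and one for C9-H9. The step should be strongly exothermic, since new sigma bonds would replace a carbene. The forecaster reasoned that the carbene's stabilization would delay the saddle point against that pull, so it judged the transition state central.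

Now to the computed structures. Along the path from the partners to the product, the path runs in one stage. The hydrogen in transit is the place to start. The path opens with C9-H9 at 1.10 Å at the reactant end of the path and reaches C9-H9 at 1.27 Å at the transition state. The forecast of 1.35 Å for C9-H9 is 0.08 Å longer than the calculated value and counts as a hit. On the other side of H9 the optimised structure has C5-H9 at 1.31 Å. The forecast of 1.30 Å for C5-H9 is 0.01 Å shorter than the calculated value and counts as a hit. The carbon-carbon distance in the same structure comes in as C9-C5 at 1.95 Å. For scale, the product has C5-H9 at 1.10 Å at the product end of the path and C9-C5 at 1.53 Å.

Distances are only one way to read a bond, and a chemist also wants to know how much bonding is there. Here, bond orders are Wiberg bond orders in the IAO basis and charges are IAO charges, at B3LYP-D3(BJ)/def2-SVP. The saddle point carries a C5-H9 bond order of 0.46 at the transition state, a C9-C5 bond order of 0.46 and a C9-H9 bond order of 0.46. The link to nitrogen stands at a C5-N1 bond order of 1.26. C5-H9 has made 48% of its change in bond order, and C9-C5 has made 45% of its change in bond order. C9-H9 has made 52% of its change in bond order. Across the set, the three forming and breaking bonds have made 49% of their change in bond order on average, and the calculation gives a synchronicity of 0.97 at the transition state. On where the saddle point sits along the path, the blind forecast that the transition state would be central holds: the saddle point is central.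

What remains is the height of the step, the number a bench chemist looks for. From here on, what follows is electronic energy at ωB97M-V/def2-TZVP on geometries from B3LYP-D3(BJ)/def2-SVP in the gas phase wherever nothing else is named, with each barrier counted from the separated molecules. The split between the two partners comes from the geometry level. The 21.9 kcal/mol of electronic energy to distort partner A, the 22.5 kcal/mol of electronic energy to distort partner B and the electronic interaction energy of -4.5 kcal/mol between them add up to the barrier of 39.9 kcal/mol in electronic energy above the separated molecules at B3LYP-D3(BJ)/def2-SVP in the gas phase. The climb itself comes to a 42.9 kcal/mol barrier in electronic energy above the separated molecules at ωB97M-V/def2-TZVP//B3LYP-D3(BJ)/def2-SVP in the gas phase. The blind forecast of 30.0 kcal/mol for the barrier in electronic energy above the separated molecules at ωB97M-V/def2-TZVP//B3LYP-D3(BJ)/def2-SVP in the gas phase lies 12.9 kcal/mol under the calculated value.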